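The diene `[CH2:2]=[CH:5]/[CH:4]=[CH:8]/C(C)=O` carries an acetyl group on C8, one end of the diene, and the diene `[CH2:2]=[CH:5]/[CH:4]=[CH:8]/C` carries a methyl group on that same carbon. The other end, C2, is a methylene end in both. The aldehyde `COC(=O)OCC=O` is the partner in both members, and the first member is drawn as `CC(=O)/[CH:8]=[CH:4]/[CH:5]=[CH2:2].COC(=O)OC[CH:7]=[O:9]>>COC(=O)OC[C@H:7]1[CH2:2][CH:5]=[CH:4][C@H:8](C(C)=O)[O:9]1`. Two bonds form, C2-C7 and C8-O9. The group that varies sits on an atom that gains a bond.

What should that group do to the barrier? The forecaster reasoned that a methyl group would release electron density and would steady positive character at C8. It reasoned that an acetyl group would withdraw electron density from the diene and would destabilize positive charge at C8. The forecaster expected the methyl member to have the lower barrier. The forecaster also guessed the width of the gap between the two barriers.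

What follows is electronic energy at ωB97M-V/def2-TZVP on geometries from B3LYP-D3(BJ)/def2-SVP in the gas phase, with each barrier counted from the separated molecules, wherever nothing else is named. On the direction of the effect, the blind forecast that the methyl member would have the lower barrier holds: the barrier in electronic energy above the separated molecules at ωB97M-V/def2-TZVP//B3LYP-D3(BJ)/def2-SVP in the gas phase for the acetyl member, 24.5 kcal/mol, is higher than that for the methyl member, 20.8 kcal/mol. Between the two barriers, the barrier in electronic energy above the separated molecules at ωB97M-V/def2-TZVP//B3LYP-D3(BJ)/def2-SVP in the gas phase of the methyl member lies 3.7 kcal/mol below that of the acetyl member. The blind forecast of 4.0 kcal/mol for the gap by which the methyl member would lie below the other, both barriers taken in electronic energy above the separated molecules at ωB97M-V/def2-TZVP//B3LYP-D3(BJ)/def2-SVP in the gas phase, came out 0.3 kcal/mol too large, which counts as a hit.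

What do the two transition states look like? In each member the reacting atoms form a ring of six atoms, and the shape is exo. The acetyl member is s-trans at its carbonyl group. The varied group sits on C8. The next bond to ask about is C8-O9. The optimised structures show C8-O9 measuring 2.06 Å at the transition state of the acetyl member, beside C8-O9 measuring 2.09 Å at the transition state of the methyl member. The unsubstituted end of the diene has C2-C7 measuring 1.99 Å at the transition state of the acetyl member, beside C2-C7 measuring 2.02 Å at the transition state of the methyl member.

The bond orders are of Wiberg's kind, in the IAO basis, at B3LYP-D3(BJ)/def2-SVP. On the progress of the two new bonds, the two members are about the same in the share of its change in bond order that C2-C7 has made and the share of its change in bond order that C8-O9 has made, all at the transition state. Along the path, the transition state is central in both members.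

Where does the step end? Each member ends in a ring of six atoms that holds one oxygen, `COC(=O)OC[C@H:7]1[CH2:2][CH:5]=[CH:4][C@H:8](C(C)=O)[O:9]1` and `COC(=O)OC[C@H:7]1[CH2:2][CH:5]=[CH:4][C@H:8](C)[O:9]1`. In the drawn products C5-C4 rises to a double bond, C2-C5 drops to a single bond, C4-C8 drops to a single bond and C7-O9 drops to a single bond. The reaction energy in electronic energy between the separate, relaxed molecules of the two sides at ωB97M-V/def2-TZVP//B3LYP-D3(BJ)/def2-SVP in the gas phase for the acetyl member, -27.2 kcal/mol, is higher than that for the methyl member, -29.3 kcal/mol.

And the barriers at the level of the geometries? The barrier in electronic energy above the separated molecules at B3LYP-D3(BJ)/def2-SVP in the gas phase for the methyl member, 14.2 kcal/mol, is lower than that for the acetyl member, 17.0 kcal/mol.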